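Start with what sits on the reacting carbons. One partner is `O[CH:8]=[CH2:5]`: C8 carries a hydroxyl group and one hydrogen, and C5 is a plain methylene end. The other partner is `C[C:7](C)=[CH:3]O`: C7 carries two methyl groups, and C3 carries a hydroxyl group and one hydrogen. The product is `C[C:7]1(C)[C@@H:8](O)[CH2:5][C@H:3]1O`, a ring of four carbons in which the carbon with the two methyl groups stands between the two carbons that bear hydroxyl groups. To get there, C7-C8 forms and C3-C5 forms. C7-C3 drops to a single bond, and C8-C5 drops to a single bond.

What would one make of this from the drawing alone? The forecaster reasoned that two alkenes closing face to face in one symmetric move would be disfavoured. It therefore expected a single saddle point with one new bond ahead and the other closing afterwards, with no minimum in between, so that the path would run in two stages. On the sequence, the forecaster argued from the centres that would be left unpaired once one bond is made. If C3-C5 came first, the forecaster thought that the leftover centres would be C7, helped by its two methyl groups, and C8, helped by the oxygen next to it. If C7-C8 came first, the forecaster thought that C5 would be left as a bare primary centre with nothing to help it. It also expected that joining the carbon with the two methyl groups to C8 would carry an extra cost. So C3-C5 was expected to change before C7-C8. For the height of the barrier, the forecaster reasoned that both double bonds would have to be largely given up and that the hydroxyl and methyl groups would offer only some help. For the place of the saddle point, the forecaster pictured one bond partly made and the other absent, and so expected a central transition state.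

Now to the calculation, with two conventions up front. For the energies, unless something else is named, an energy here is an electronic energy at B3LYP-D3(BJ)/def2-SVP in the gas phase, and a barrier is counted from the complex of the two partners. For the bonds, bond orders are Wiberg bond orders in the IAO basis and charges are IAO charges.

Walk the path from the reactant end and look at the two gaps across the ring of four reacting atoms close to the top: at 26% of the stretch of the path in which the bonds change the electronic energy at B3LYP-D3(BJ)/def2-SVP in the gas phase is 67.9 kcal/mol above the complex of the two partners, with C7-C8 at 2.09 Å (bond order 0.36), C3-C5 at 2.33 Å (0.19). The top itself comes out as a 68.0 kcal/mol barrier in electronic energy above the complex of the two partners at B3LYP-D3(BJ)/def2-SVP in the gas phase. On the same geometries a second method returns a 69.1 kcal/mol barrier in electronic energy above the complex of the two partners at ωB97M-V/def2-TZVP//B3LYP-D3(BJ)/def2-SVP in the gas phase. As for the height, the blind forecast of 36.0 kcal/mol for the barrier in electronic energy above the complex of the two partners at B3LYP-D3(BJ)/def2-SVP in the gas phase was 32.0 kcal/mol too low.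

Where on the path does that top sit? The blind forecast that the transition state would be central does not hold: judged by how far the bond changes have come, the transition state is early.

Past the top, the thing to watch is again the pair of new carbon-carbon contacts, now toward the product end: at 78% of the stretch of the path in which the bonds change the electronic energy at B3LYP-D3(BJ)/def2-SVP in the gas phase is 31.8 kcal/mol above the complex of the two partners, with C7-C8 at 1.68 Å (bond order 0.87), C3-C5 at 2.01 Å (0.80).

Two questions remain, the sequence of the two new bonds and the number of stages. On the sequence, the blind forecast that C3-C5 would change before C7-C8 along the path has the numbers leaning against it: they put C7-C8 ahead at both points, though not by enough on every measure for a firm call. The forecast that the path would run in two stages does not hold: the path has a single stage.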